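For the step `O=c1o[cH:5][cH:6][cH:2][cH:3]1.CN(C)[CH:1]=[CH2:9]>>CN(C)[C@@H:1]1[C@@H:5]2OC(=O)[C@@H:3]([CH:2]=[CH:6]2)[CH2:9]1`, how far apart lie the barriers from two kinds of calculation on one set of geometries, where does this step stand in its class, and what allowance serves for a next step of that class? On the pyrone, C5 sits next to the ring oxygen and C3 next to the carbonyl carbon, each with one hydrogen, and C6 and C2 lie between them. On the alkene, C1 bears the dimethylamino group and one hydrogen, and C9 is the methylene end. The step drawn here, read from left to right, is a Diels-Alder reaction of a 2-pyrone with an alkene. Two bonds form, C5-C1 and C3-C9. C9-C1 drops to a single bond, C6-C5 and C3-C2 each drop to a single bond, and C2-C6 rises to a double bond. New in the product is a ring of six carbons, C1, C5, C6, C2, C3 and C9, bridged across C5 and C3 by the oxygen and the carbonyl carbon of the lactone. C5 now bears the oxygen and C1, and C3 bears the carbonyl carbon and C9. Geometries from B3LYP-D3(BJ)/def2-SVP; on them electronic energies in the gas phase, barriers from the separated molecules. At B3LYP-D3(BJ)/def2-SVP this step's barrier is 18.3 kcal/mol, at B3LYP-D3(BJ)/def2-TZVP 22.9 kcal/mol: a move by +4.6 kcal/mol. The 180 steps of its class computed alike show +4.8 kcal/mol in the median for that change, eight of ten between +4.0 kcal/mol and +6.1 kcal/mol: this step lies inside that span. An estimate for a next step of the class computed alike: its barrier at B3LYP-D3(BJ)/def2-SVP and the class's median on top, 1.3 kcal/mol either way, for the barrier at B3LYP-D3(BJ)/def2-TZVP; eight of ten or more of the counted steps bear that out. For this step the sum of 18.3 kcal/mol and the median is 23.1 kcal/mol; the barrier at B3LYP-D3(BJ)/def2-TZVP is 22.9 kcal/mol, 0.2 kcal/mol away, within the allowance; without the median the distance is 4.6 kcal/mol. This step belongs to the 180 steps counted.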